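What happens in `Fc1ccc([C:6]#[N+:1][O-:5])cc1.C[C:9]#[C:4]C=O>>C[c:9]1[o:5][n:1][c:6](-c2ccc(F)cc2)[c:4]1C=O`, and how high is its barrier?

At the saddle point the reacting atoms form a ring of five atoms: C6, N1, O5, C9 and C4. As drawn, from left to right, this step is a 1,3-dipolar cycloaddition of a nitrile oxide to an alkyne.

Let us take the two molecules in turn. The nitrile oxide carries a chain of three atoms. C6 is joined by a triple bond to N1, and N1 by a single bond to O5. N1 bears a formal positive charge and O5 a formal negative charge, so the molecule as a whole is neutral. C6 has one further bond, to a benzene ring, and that ring carries a fluorine atom para to the carbon that bears C6.

The alkyne is a chain of four carbons with an oxygen at its end. C9 and C4 are the two carbons joined by the triple bond. C9 bears a methyl group and C4 bears an aldehyde group.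

Now pair the atoms. The ends of the chain in the nitrile oxide are C6 and O5. Two bonds form. C6-C4 joins the carbon that bears the fluorophenyl group to the carbon that bears the aldehyde group. O5-C9 joins the oxygen to the carbon that bears the methyl group. C6-N1 drops to a double bond, and C4-C9 drops to a double bond. N1 and O5 stay bonded to each other. No hydrogen atom moves and no atom leaves, so every atom of both molecules is in the product.

New in the product is an isoxazole ring, closed by the two new bonds, with the methyl, aldehyde and fluorophenyl groups on C9, C4 and C6.

Counted from the separated molecules; in this class two molecules meet at the saddle point; all at B3LYP-D3(BJ)/def2-SVP, geometries and harmonic frequencies too, as ideal gases at 298.15 K and 1 atm each. The Gibbs free energy of activation is the electronic barrier plus the changes in zero-point energy and thermal enthalpy, plus the entropy term, which is minus the temperature times the change in entropy. 7.4 kcal/mol in electronic energy, 21.0 kcal/mol in free energy: a correction of +13.6 kcal/mol. The entropy term alone comes to +13.3 kcal/mol: at the saddle point two molecules move as one unit, and free motion has turned into vibration. In the 118 reactions counted for this class the median correction is +13.4 kcal/mol, four in five from +11.8 kcal/mol to +15.2 kcal/mol; here it lies inside that range. What to try on a further reaction of the class: add 13.4 kcal/mol, allow a margin of 1.8 kcal/mol; at least four cases in five stayed inside that. Here: 7.4 kcal/mol plus 13.4 kcal/mol makes 20.8 kcal/mol, against 21.0 kcal/mol computed: 0.2 kcal/mol apart, inside the margin.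

How often such an estimate holds was counted on some computed cases of the class; for further cases it may hold less often.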